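Two bonds have to be made in `[CH:7]#[N+:8][CH2-:3].CS[CH:2]=[CH2:9]>>CS[C@@H:2]1[CH2:3][N:8]=[CH:7][CH2:9]1`: C7-C9 and C3-C2. As drawn, from left to right, this step is a 1,3-dipolar cycloaddition of a nitrile ylide to an alkene. The nitrile ylide is a chain of three heavy atoms, C7, N8 and C3. C7 carries one hydrogen and is joined to N8 by a triple bond. N8 bears a formal positive charge and has no hydrogen. C3 is a methylene carbon with a formal negative charge, attached to N8 by a single bond. The alkene has two carbons joined by a double bond, C2 and C9. C2 carries one hydrogen and a sulfur atom, and that sulfur carries a methyl group. C9 is the unsubstituted methylene end, with two hydrogens.

Each end of the ylide chain meets one end of the alkene. C7-C9 forms between the hydrogen-bearing end of the ylide and the methylene end of the alkene. C3-C2 forms between the methylene end of the ylide and the sulfur-bearing carbon of the alkene. C9-C2 drops to a single bond. No bond breaks in the drawing, and the sulfur atom stays attached to C2 and to its methyl group.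

What is new in the product is a ring of five atoms, C2, C3, N8, C7 and C9, which holds a double bond between N8 and C7 and carries no formal charge. C7 bears one hydrogen, and C3 and C9 are both ring methylene groups. C2 bears the sulfur atom and one hydrogen, and it is a stereocentre, drawn in one configuration.

Both barriers count from the separated molecules, at B3LYP-D3(BJ)/def2-SVP, with geometries and harmonic frequencies of that level, as ideal gases at 298.15 K and 1 atm each; in this class two molecules meet at the saddle point. A Gibbs free energy of activation adds to the electronic barrier the changes in zero-point energy, thermal enthalpy and, times minus the temperature, entropy. 7.3 kcal/mol in electronic energy, 19.7 kcal/mol in free energy: a correction of +12.4 kcal/mol. Two molecules become one unit at the saddle point, so free motion turns into vibration: the entropy term alone comes to +11.6 kcal/mol. Four in five of 104 counted reactions of the class show a correction from +12.6 kcal/mol to +13.8 kcal/mol, median +13.2 kcal/mol; here it lies under that range. For a further reaction of the class: its electronic barrier plus 13.2 kcal/mol, margin 0.6 kcal/mol: enough in at least four of five counted reactions. This reaction's own sum, 20.5 kcal/mol, misses the computed 19.7 kcal/mol by 0.8 kcal/mol: outside the margin.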